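`Cl/[CH:2]=[CH:9]/[CH:8]=[CH2:7].FC(F)[CH:3]=[O:5]`

Only one thing differs between the two structures on our board: the group on C2, a chlorine atom in one and a methylthio group in the other. Let us draw the chloro reaction in full, `Cl/[CH:2]=[CH:9]/[CH:8]=[CH2:7].FC(F)[CH:3]=[O:5]>>FC(F)[C@@H:3]1[CH2:7][CH:8]=[CH:9][C@@H:2](Cl)[O:5]1`, and then write the methylthio diene beneath it, `CS/[CH:2]=[CH:9]/[CH:8]=[CH2:7]`, with the same carbonyl partner, `FC(F)[CH:3]=[O:5]`.

We read the drawing together. C2 and C7 are the two ends of the diene, with C2 carrying the group and C7 the methylene end. C3 is the carbonyl carbon and O5 the carbonyl oxygen. C7-C3 forms and C2-O5 forms, so a ring of six atoms closes, with O5 as one of its members. Inside the diene, C7-C8 and C9-C2 each drop to a single bond while C8-C9 rises to a double bond, and C3-O5 drops to a single bond. The group we changed therefore sits directly on an atom that gains a bond.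

That leaves us with some open questions. What does this one swap do to the barrier? What happens to each of the forming bonds at the transition state? Where does each member's step end?

Before any energy goes on the board, we agree on how we count: unless something else is named, an energy here is an electronic energy at ωB97M-V/def2-TZVP on geometries from B3LYP-D3(BJ)/def2-SVP in the gas phase and a barrier is counted from the separated molecules. In the calculation, going from the methylthio member to the chloro member raises the barrier in electronic energy above the separated molecules at ωB97M-V/def2-TZVP//B3LYP-D3(BJ)/def2-SVP in the gas phase by 5.2 kcal/mol, from 13.5 kcal/mol to 18.7 kcal/mol.

Now we look at the transition states, starting at the carbon that carries the group. How long is C2-O5 in each member? In the optimised structures, C2-O5 at the transition state of the chloro member, 2.12 Å, is shorter than that bond at the transition state of the methylthio member, 2.25 Å. We move to the methylene end of the diene and ask the same of C7-C3. Here, C7-C3 at the transition state of the chloro member, 2.02 Å, is longer than that bond at the transition state of the methylthio member, 1.97 Å.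

Distances alone leave us short of a measure of progress, so we turn to bond orders: bond orders are Wiberg bond orders in the IAO basis, at B3LYP-D3(BJ)/def2-SVP. For the two forming bonds as a pair, the mean share of their change in bond order that the two forming bonds have made at the transition state of the methylthio member, 36%, and that at the transition state of the chloro member, 37%, are about the same. Which of the two has come further within each member? We find that at the transition state of the chloro member, C2-O5 is less advanced than C7-C3, and that at the transition state of the methylthio member, C2-O5 is less advanced than C7-C3. How evenly do they change? The computed values say that the synchronicity at the transition state of the methylthio member, 0.61, is smaller than that at the transition state of the chloro member, 0.72. As for the place of these saddle points along the path, the transition state is early in both members.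

Where does each step end? In the calculation, the reaction energy in electronic energy between the separate, relaxed molecules of the two sides at ωB97M-V/def2-TZVP//B3LYP-D3(BJ)/def2-SVP in the gas phase for the methylthio member, -36.4 kcal/mol, is higher than that for the chloro member, -38.5 kcal/mol. We can also write a second pair of barrier values on the board: the barrier in electronic energy above the separated molecules at B3LYP-D3(BJ)/def2-SVP in the gas phase for the methylthio member, 6.7 kcal/mol, is lower than that for the chloro member, 12.4 kcal/mol.

Does the barrier go along with the C2-O5 distance at the transition state in this pair?

In this pair the lower barrier in electronic energy above the separated molecules at ωB97M-V/def2-TZVP//B3LYP-D3(BJ)/def2-SVP in the gas phase goes with the longer C2-O5 distance at the transition state.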